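The question is which of the two regiochemical paths open to this azide and this alkyne has the lower barrier, and by how much. The azide `C=CC[N:3]=[N+:1]=[N-:2]` carries an allyl group on N3, N1 stands in the middle of the chain, and N2 is its free end. The alkyne `CCOC[C:5]#[CH:4]` is terminal: C4 bears a hydrogen and C5 bears the ethoxymethyl group, with one methylene group between C5 and the ether oxygen. Each molecule has one substituted end and one free end at the reacting site: N3 and N2 on the azide, C5 and C4 on the alkyne.

Two bonds form on either path, and the new ring is a triazole of five atoms. On the substituted carbon at terminal nitrogen path, `C=CC[N:3]=[N+:1]=[N-:2].CCOC[C:5]#[CH:4]>>C=CC[n:3]1[n:1][n:2][c:5](COCC)[cH:4]1`, N3-C4 and N2-C5 form. On the substituted carbon at substituted nitrogen path, `C=CC[N:3]=[N+:1]=[N-:2].CCOC[C:5]#[CH:4]>>C=CC[n:3]1[n:1][n:2][cH:4][c:5]1COCC`, N3-C5 and N2-C4 form. In `C=CC[n:3]1[cH:4][c:5](COCC)[n:2][n:1]1` the allyl group on N3 and the ethoxymethyl group on C5 stand apart, with C4 between N3 and C5. In `C=CC[n:3]1[n:1][n:2][cH:4][c:5]1COCC` C5 is bonded to N3, and the two groups sit on neighbouring ring atoms. On both paths the drawn triple bond C4-C5 and the drawn double bonds N3-N1 and N1-N2 end up inside the ring.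

From the structures one would expect only a slight electronic bias. The forecaster reasoned that the ethoxymethyl group would not be conjugated with the triple bond and would polarize it only mildly. The forecaster argued that N2 would prefer C4, and that this electronic preference would be slight. The forecaster reasoned that the two groups would end up adjacent on one path and apart on the other, and it judged that this effect should outweigh the electronic one. The forecaster expected that the substituted carbon at terminal nitrogen path would have the lower barrier, and it guessed a value for the gap between the two.

The setting, unless another is named: electronic energy, ωB97M-V/def2-TZVP//B3LYP-D3(BJ)/def2-SVP, the gas phase, with a barrier measured from the separated molecules. On the order of the two paths, the blind forecast that the substituted carbon at terminal nitrogen path would have the lower barrier does not hold: the barrier in electronic energy above the separated molecules at ωB97M-V/def2-TZVP//B3LYP-D3(BJ)/def2-SVP in the gas phase on the substituted carbon at substituted nitrogen path, 17.3 kcal/mol, is lower than that on the substituted carbon at terminal nitrogen path, 19.2 kcal/mol. The blind forecast of 1.2 kcal/mol for the gap by which the substituted carbon at terminal nitrogen path would lie below the other, both barriers taken in electronic energy above the separated molecules at ωB97M-V/def2-TZVP//B3LYP-D3(BJ)/def2-SVP in the gas phase, came out 3.1 kcal/mol too large. The substituted carbon at substituted nitrogen path is favoured over the substituted carbon at terminal nitrogen path, of the paths computed: the barrier in electronic energy above the separated molecules at ωB97M-V/def2-TZVP//B3LYP-D3(BJ)/def2-SVP in the gas phase of the substituted carbon at substituted nitrogen path lies 1.9 kcal/mol below that of the substituted carbon at terminal nitrogen path.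

What do the two transition states look like? To compare them, by bond order is meant the Wiberg bond order in the IAO basis, by charge the IAO charge, at B3LYP-D3(BJ)/def2-SVP. At each transition state the five reacting atoms form a ring. The transition state is early in both paths. Of the new bonds on each path, N3-C4 and N2-C5 are about equally far along at the transition state of the substituted carbon at terminal nitrogen path, and N2-C4 and N3-C5 are about equally far along at the transition state of the substituted carbon at substituted nitrogen path. The two paths are about the same in the mean share of their change in bond order that the two forming bonds have made, the charge on N3, the charge on N2 and the synchronicity, all at the transition state.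

The alkyne carbons carry charges that can be set side by side. At one transition state they show a charge of -0.20 e on C4 at the transition state of the substituted carbon at terminal nitrogen path and a charge of -0.07 e on C5. At the other they show a charge of -0.04 e on C5 at the transition state of the substituted carbon at substituted nitrogen path and a charge of -0.23 e on C4.

At the end of each path stand the two triazoles: the reaction energy in electronic energy between the separate, relaxed molecules of the two sides at ωB97M-V/def2-TZVP//B3LYP-D3(BJ)/def2-SVP in the gas phase on the substituted carbon at terminal nitrogen path, -75.6 kcal/mol, is higher than that on the substituted carbon at substituted nitrogen path, -77.9 kcal/mol. A second look at the barriers comes from the method that supplied the geometries: the barrier in electronic energy above the separated molecules at B3LYP-D3(BJ)/def2-SVP in the gas phase on the substituted carbon at substituted nitrogen path, 10.1 kcal/mol, is lower than that on the substituted carbon at terminal nitrogen path, 13.0 kcal/mol.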